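The alkene `C[Se][CH:2]=[CH2:1]` carries a methylseleno group on C2 and two hydrogens on C1. In the dipole `C/[N+:6]([CH2-:5])=[CH:9]/C`, C5 is a methylene end, C9 bears a methyl group, and N6 between them bears another. The step as drawn is `C/[N+:6]([CH2-:5])=[CH:9]/C.C[Se][CH:2]=[CH2:1]>>C[Se][C@@H:2]1[CH2:5][N:6](C)[C@@H:9](C)[CH2:1]1`: C9-C1 and C5-C2 form, and a ring of five atoms closes.

What is changed? In the second member, the methoxy one, oxygen replaces selenium, as in `[CH2:1]=[CH:2]OC`. The change sits on C2, an atom that takes on a new bond, and C1 stands next to it.

What should that change do? The forecaster reasoned that this dipole would need a partner with a low-lying empty orbital. It thought that the oxygen lone pair would overlap strongly with the alkene pi system and push that orbital up. The forecaster expected the selenium lone pair to overlap poorly and to leave that orbital low. The forecaster expected the low carbon-selenium antibonding orbital to mix in and pull the level further down. The forecaster concluded that the methylseleno member should have the lower barrier and gave a size for the gap.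

The energies come next: unless something else is named, barriers are counted from the separated molecules and given in electronic energy, in the gas phase, at ωB97M-V/def2-TZVP//B3LYP-D3(BJ)/def2-SVP. On the order of the two members, the blind forecast that the methylseleno member would have the lower barrier holds: the barrier in electronic energy above the separated molecules at ωB97M-V/def2-TZVP//B3LYP-D3(BJ)/def2-SVP in the gas phase for the methoxy member, 5.5 kcal/mol, is higher than that for the methylseleno member, -1.4 kcal/mol. The blind forecast of 2.5 kcal/mol for the gap by which the methylseleno member would lie below the other, both barriers taken in electronic energy above the separated molecules at ωB97M-V/def2-TZVP//B3LYP-D3(BJ)/def2-SVP in the gas phase, came out 4.4 kcal/mol too small.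

How do the two barriers stand in the calculation? The barrier in electronic energy above the separated molecules at ωB97M-V/def2-TZVP//B3LYP-D3(BJ)/def2-SVP in the gas phase of the methylseleno member lies 6.9 kcal/mol below that of the methoxy member. For comparison, the barrier in electronic energy above the separated molecules at B3LYP-D3(BJ)/def2-SVP in the gas phase for the methylseleno member, -4.6 kcal/mol, is lower than that for the methoxy member, 1.9 kcal/mol.

How far have the new bonds come at each transition state? The charges are IAO charges and the bond orders are of Wiberg's kind, in the IAO basis, at B3LYP-D3(BJ)/def2-SVP. Start at C2, where the group stands, with the new bond C5-C2: the share of its change in bond order that C5-C2 has made at the transition state of the methylseleno member, 19%, is smaller than that at the transition state of the methoxy member, 27%. Then the new bond at the other alkene carbon: C9-C1 stands at 23% of its change in bond order at the transition state of the methylseleno member, and C9-C1 stands at 28% of its change in bond order at the transition state of the methoxy member. Within the methylseleno member, C9-C1 and C5-C2 are about equally far along at the transition state of the methylseleno member. Within the methoxy member, C9-C1 and C5-C2 are about equally far along at the transition state of the methoxy member. Along the path as a whole, the transition state is early in both members.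

Where does the step end? Both members close the same five-membered ring, and the calculation places them here: the reaction energy in electronic energy between the separate, relaxed molecules of the two sides at ωB97M-V/def2-TZVP//B3LYP-D3(BJ)/def2-SVP in the gas phase for the methylseleno member, -70.9 kcal/mol, is lower than that for the methoxy member, -68.1 kcal/mol.

What charges sit on the reacting carbons at the transition state? On C2, which bears the group, the charge on C2 at the transition state of the methylseleno member, -0.31 e, is more negative than that at the transition state of the methoxy member, 0.02 e. On C5, the atom bonding to it, the charge on C5 at the transition state of the methoxy member, -0.34 e, is more negative than that at the transition state of the methylseleno member, -0.31 e. On C9, the charge on C9 at the transition state of the methoxy member, -0.09 e, and that at the transition state of the methylseleno member, -0.11 e, are about the same. On C1, the charge on C1 at the transition state of the methoxy member, -0.37 e, is more negative than that at the transition state of the methylseleno member, -0.30 e.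

Does the barrier go along with the charge on C1 in this pair?

In this pair the lower barrier in electronic energy above the separated molecules at ωB97M-V/def2-TZVP//B3LYP-D3(BJ)/def2-SVP in the gas phase goes with the less negative charge on C1 at the transition state.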